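In `CN(C)C(=O)c1ccc(-[c:7]2[n:6][s:8][c:9](=O)[o:2]2)cc1>>CN(C)C(=O)c1ccc([C:7]#[N+:6][S-:8])cc1.O=[C:9]=[O:2]`, the two bonds to deal with are C7-O2 and S8-C9: both break, and no bond forms between atoms that were apart on the left. As drawn, from left to right, this step is a loss of carbon dioxide from a 1,3,4-oxathiazol-2-one to a nitrile sulfide.

The reactant is a benzene ring with two groups on opposite ring carbons, a dimethylamide group on one and a five-membered heterocycle on the other. That heterocycle holds two carbons, one nitrogen, one sulfur and one oxygen. C7 is the heterocycle carbon attached to the benzene ring, and its neighbours in the heterocycle are N6 and O2. From N6 the ring runs on to S8, from S8 to C9, and from C9 back to O2. C9 is a carbonyl carbon: an unlabelled oxygen is doubly bonded to it, and S8 and O2 are its other two partners. None of the five ring atoms bears a hydrogen.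

Two molecules stand on the right. One is carbon dioxide, built from C9, O2 and the carbonyl oxygen, and in it C9-O2 rises to a double bond. The other is the nitrile sulfide, an open chain that runs from the benzene ring through C7 and N6 to S8. C7-N6 is drawn there as a triple bond. N6 bears a formal positive charge, and S8, at the end of the chain with N6 as its one partner, bears a formal negative charge.

The energies are electronic, in the gas phase; by reaction energy is meant the difference between the separate, relaxed molecules of the two sides; the geometries come from B3LYP-D3(BJ)/def2-SVP and stay the same at both levels. This step's reaction energy reads 14.5 kcal/mol at B3LYP-D3(BJ)/def2-SVP and 11.6 kcal/mol at B3LYP-D3(BJ)/def2-TZVP: the reaction energy shifts by -2.9 kcal/mol. In this class, with 261 steps counted, the median shift is -2.9 kcal/mol, with eight of ten between -3.2 kcal/mol and -2.2 kcal/mol; this step, one of those counted, lies inside that span. For a further step in this class, the estimate of the reaction energy at B3LYP-D3(BJ)/def2-TZVP is the value at B3LYP-D3(BJ)/def2-SVP less 2.9 kcal/mol, allowing 0.7 kcal/mol (how far that span reaches from its median); the margin tells how well the one level can stand in for the other in this class, not how accurate either is. Worked on this step, 14.5 kcal/mol less 2.9 kcal/mol makes 11.6 kcal/mol: the value at B3LYP-D3(BJ)/def2-TZVP, to the tenth. This step's reaction energy is better taken from ωB97M-V/def2-TZVP, which on the same geometries gives +22.0 kcal/mol.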